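In the reaction `FC(F)[C:9]#[N+:1][S-:3].CC[CH:5]=[C:8](C)C>>CC[C@@H:5]1[C:9](C(F)F)=[N:1][S:3][C:8]1(C)C`, two bonds have to be made, C9-C5 and S3-C8, and two existing bonds have to give up order: C9-N1 is a triple bond in the reactant and a double bond in the product, and C5-C8 drops to a single bond. No bond is broken outright. One partner is a nitrile sulfide, a chain of three atoms running from C9 through N1 to S3, with a difluoromethyl group on C9. As drawn, N1 carries a positive formal charge and S3 a negative one. The two ends of the chain, C9 and S3, are the atoms that take up new bonds, and N1 between them gains none. The other partner is an alkene whose double bond joins C5 and C8. C5 carries one hydrogen and an ethyl group; C8 carries two methyl groups. Each alkene carbon takes one end of the chain, and the drawn product shows which: C9 bonds to C5, the carbon with the ethyl group, and S3 bonds to C8, the carbon with the two methyl groups. All atoms of both partners end up in the product, and no hydrogen moves. The drawn product is a five-membered ring of C5, C9, N1, S3 and C8. Going round it, S3 is bound to N1 and C8, N1 is double-bonded to C9, C9 holds the difluoromethyl group and is joined to C5, and C5 is joined to C8. Nitrogen and sulfur stay bonded to each other, and the formal charges on N1 and S3 are gone in the product. C5, with its ethyl group, its hydrogen, C9 and C8 as four different neighbours, is drawn as a stereocentre. Energies are electronic, at B3LYP-D3(BJ)/def2-SVP; the barrier is counted from the complex of the two partners; each number in a solvent rests on single points at the gas-phase geometries and is set against the gas phase; 0.5 kcal/mol or less counts as about the same. The calculation finds for this step a barrier of 8.9 kcal/mol in the gas phase. Acetonitrile raises the barrier by 0.6 kcal/mol in the conductor-like model and raises it by 1.2 kcal/mol in SMD. Toluene raises the barrier by 0.3 kcal/mol in the conductor-like model and raises it by 0.9 kcal/mol in SMD: the first counts as about the same as in the gas phase. In the conductor-like model the barrier comes out about the same in acetonitrile and in toluene: 0.3 kcal/mol apart. By charge is meant the IAO charge. The labelled atoms are C9, N1 and S3 of the nitrile sulfide and C5 and C8 of the alkene: C9-C5 and S3-C8 form at them, C9-N1 becomes a double bond and C5-C8 drops to a single bond. The labelled atoms bear 0.11 e more charge, whatever its sign, at the transition state than at the reactant end of the path. Of every 100 steps computed alike whose labelled atoms bear over 0.10 e more charge, signs aside, at the transition state, acetonitrile in the conductor-like model lowers the barrier in 64, leaves it about the same in 21 and raises it in 15: this step is one of the 15 with the higher barrier; in SMD acetonitrile raises this step's barrier.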